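What does it do to a four-atom hydrogen shift when the methyl group on the nitrogen is swapped for a hydroxy group?

The two reactants are `C=[CH:3][N:2](O)[C:5](C)=O` and `C=[CH:3][N:2](C)[C:5](C)=O`. Both are acetamides with a vinyl group on the nitrogen, and they differ only in the third group on N2. With labels, the hydroxy case reads `C=[CH:3][N:2](O)[C:5](C)=O>>C[CH:5]=O.C=[C:3]=[N:2]O`. In the reactant H3 is bonded to C3, the vinyl carbon next to N2, and N2 is bonded to the acyl carbon C5. In the products the former H3 is bonded to C5 in `C[CH:5]=O`, and what remains is `C=[C:3]=[N:2]O`, or `C=[C:3]=[N:2]C` for the methyl member. Reading the drawings, C5-H3 forms, C3-H3 breaks, N2-C5 breaks, and N2-C3 rises to a double bond. The reacting atoms N2, C3, H3 and C5 make a ring of four atoms at the saddle point.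

The varied group sits directly on N2, an atom that gives up one bond. How high is the barrier in each case, and how does the swap show in the geometry around N2?

A word on conventions: barriers are counted from the reactant as the data set optimised it on its own; unless something else is named they are given in electronic energy, in the gas phase, at B3LYP-D3/TZVP. The energies are the RGD1 data set's own, at B3LYP-D3/TZVP; the set assigned each saddle point to its reaction with a trained classifier and reports no path followed from any of them at a DFT level; bond orders and charges are ours, at B3LYP-D3(BJ)/def2-SVP on the data set's geometries.

For the barrier, the calculation gives this result: from the methyl member to the hydroxy member the barrier in electronic energy at B3LYP-D3/TZVP in the gas phase (above the reactant as the data set optimised it on its own) goes up by 1.6 kcal/mol, from 92.0 kcal/mol to 93.6 kcal/mol.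

Now the two transition states. The group stands on N2. The bond to ask about next is N2-C5, the one that N2 gives up. How long is it in each member? By the calculation, N2-C5 at the transition state of the methyl member, 1.92 Å, is longer than that bond at the transition state of the hydroxy member, 1.88 Å.

One atom over from N2 is C3, which hands H3 to the acyl carbon. For the breaking bond to hydrogen the calculation finds that C3-H3 at the transition state of the methyl member, 1.42 Å, is shorter than that bond at the transition state of the hydroxy member, 1.46 Å.

Where does H3 sit between its two carbons? In the hydroxy member, C5-H3 at the transition state of the hydroxy member, 1.31 Å, is shorter than C3-H3, 1.46 Å. In the methyl member, C5-H3 at the transition state of the methyl member, 1.34 Å, is shorter than C3-H3, 1.42 Å.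

Lengths are one measure; the share of its change that each bond has made is another. For that, the bond orders are of Wiberg's kind, in the IAO basis, at B3LYP-D3(BJ)/def2-SVP on the data set's geometries. Within the methyl member, N2-C5 and C3-H3 are about equally far along at the transition state of the methyl member. Setting the members side by side, the calculation finds that the two members are about the same in the C5-H3 distance, the share of its change in bond order that C5-H3 has made, the share of its change in bond order that C3-H3 has made and the share of its change in bond order that N2-C5 has made, all at the transition state.

What about the product side, where the nitrogen group is carried into the cumulated fragment? Here the reaction energy in electronic energy at B3LYP-D3/TZVP in the gas phase (between the molecules of the two sides, each as the data set optimised it on its own) for the methyl member, 40.4 kcal/mol, and that for the hydroxy member, 40.1 kcal/mol, are about the same.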